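Start with what is drawn: `C=CC[N+:8](=[CH2:7])[O-:3].CCO[C:4](C)=[CH2:6]>>C=CC[N:8]1[CH2:7][C@:4](C)(OCC)[CH2:6][O:3]1`. C7 is a bare methylene end, double-bonded to N8, and N8 also carries the allyl group and O3. On the other partner, C4 bears a methyl group and an ethoxy group, while C6 is a bare methylene end. As drawn, from left to right, this step is a 1,3-dipolar cycloaddition of a nitrone to an alkene. What has to change? C7-C4 and O3-C6 form, C7-N8 drops to a single bond, C4-C6 drops to a single bond, and the product holds a five-membered ring of N8, C7, C4, C6 and O3.

How hard should that be? The forecaster judged the pairing of C7 with C4 and O3 with C6 to be the less natural one. It reasoned that the nitrone oxygen would prefer the oxygen-bearing carbon and that the nitrone carbon would prefer the terminal one. The forecaster concluded that weaker orbital matching should put the barrier above that of a well-matched pair. It also expected a further cost at C4, which would become a quaternary centre. And what of the energy released? The forecaster expected the trade of the carbon-carbon pi bond and the nitrone pi system for two sigma bonds to be strongly exothermic. It reasoned that the substituted ring and the lost conjugation of the enol ether would moderate that somewhat.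

Before any figure means anything, its terms must be known: unless something else is named, barriers are counted from the separated molecules and given in electronic energy, in the gas phase, at ωB97M-V/def2-TZVP//B3LYP-D3(BJ)/def2-SVP. How high is the saddle point, then? The climb comes out as a 22.8 kcal/mol barrier above the separated molecules, in electronic energy at ωB97M-V/def2-TZVP//B3LYP-D3(BJ)/def2-SVP in the gas phase. The blind forecast of 17.0 kcal/mol for the barrier in electronic energy above the separated molecules at ωB97M-V/def2-TZVP//B3LYP-D3(BJ)/def2-SVP in the gas phase turned out 5.8 kcal/mol too low.

Does that figure stay put when the method changes and the structures stay fixed? Set side by side, one set of structures, the saddle point and the minima on both sides as optimised at B3LYP-D3(BJ)/def2-SVP, gives a barrier in electronic energy above the separated molecules in the gas phase of 16.4 kcal/mol at B3LYP-D3(BJ)/def2-SVP, 17.2 kcal/mol at M06-2X/6-31G(d), 23.5 kcal/mol at M06-2X/def2-TZVP and 22.8 kcal/mol at ωB97M-V/def2-TZVP. How far does each step away from the geometry's own level carry the barrier? From B3LYP-D3(BJ)/def2-SVP to M06-2X/6-31G(d)//B3LYP-D3(BJ)/def2-SVP the barrier, counted from the separated molecules, moves by 0.8 kcal/mol: the two values count as about the same; both barriers are in electronic energy in the gas phase. From B3LYP-D3(BJ)/def2-SVP to M06-2X/def2-TZVP//B3LYP-D3(BJ)/def2-SVP the barrier, counted from the separated molecules, rises by 7.1 kcal/mol; both barriers are in electronic energy in the gas phase.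

Where does the step lead? The path ends on a -23.7 kcal/mol reaction energy between the minima at the two ends of the path, in electronic energy at ωB97M-V/def2-TZVP//B3LYP-D3(BJ)/def2-SVP in the gas phase. The same two ends also show a -17.2 kcal/mol reaction energy between the minima at the two ends of the path, in electronic energy at B3LYP-D3(BJ)/def2-SVP in the gas phase. The separated molecules show a -28.3 kcal/mol reaction energy between the separate, relaxed molecules of the two sides, in electronic energy at ωB97M-V/def2-TZVP//B3LYP-D3(BJ)/def2-SVP in the gas phase. The blind forecast of -30.0 kcal/mol for the reaction energy in electronic energy between the separate, relaxed molecules of the two sides at ωB97M-V/def2-TZVP//B3LYP-D3(BJ)/def2-SVP in the gas phase turned out 1.7 kcal/mol too low, which counts as a hit.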